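`[H]/N=[CH:5]/[C:3](C)=[C:6](/N)[N:8](N)N`

Four atoms make up the ring in which the bonds change at the saddle point: C5, C3, C6 and N8. The reactant is `[H]/N=[CH:5]/[C:3](C)=[C:6](/N)[N:8](N)N`. In it C5, the carbon of the imine group, is joined to C3; C3 is joined by a double bond to C6; and C6 carries N8, the nitrogen that bears two amino groups.

What has to happen inside that ring? N8-C5 forms. C3-C5 breaks, and N8-C6 breaks as well. C6-C3, drawn double in the reactant, is drawn triple in the product. The molecule falls apart into `C[C:3]#[C:6]N` and `[H]/N=[CH:5]/[N:8](N)N`: the imine carbon has passed from carbon to nitrogen, and an alkyne with one methyl group and one amino group is left.

At which level were the structures found? The saddle point and the minima on both sides of it were optimised at B3LYP-D3(BJ)/def2-SVP in the gas phase. The other levels are single points on those structures.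

Two questions are then open. How far does the barrier of this step differ from level to level? And what does the dispersion term contribute to it?

A convention comes before any energy: unless something else is named, an energy here is an electronic energy at B3LYP-D3(BJ)/def2-SVP in the gas phase, and a barrier is counted from the minimum at the reactant end of the path.

The dispersion term is taken up to begin with, and the calculation finds that at B3LYP-D3(BJ)/def2-SVP, in electronic energy, the D3(BJ) dispersion term moves the barrier, counted from the minimum at the reactant end of the path, by 0.2 kcal/mol, which counts as about the same.

Next is the change of both functional and basis set, where set against B3LYP-D3(BJ)/def2-SVP, ωB97M-V/def2-TZVP//B3LYP-D3(BJ)/def2-SVP lowers the barrier, counted from the minimum at the reactant end of the path, by 3.8 kcal/mol, both in electronic energy in the gas phase.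

How high is the barrier itself at each of the three levels? Keeping the structures of the saddle point and of the minima on both sides as B3LYP-D3(BJ)/def2-SVP gave them, the barrier in electronic energy above the minimum at the reactant end of the path in the gas phase is 89.6 kcal/mol at B3LYP-D3(BJ)/def2-SVP, 89.3 kcal/mol at B3LYP/def2-SVP and 85.8 kcal/mol at ωB97M-V/def2-TZVP.

What of the energy between the two ends of the path? At the geometry's own level the step has a reaction energy in electronic energy between the minima at the two ends of the path at B3LYP-D3(BJ)/def2-SVP in the gas phase that comes to 37.9 kcal/mol.

With the dispersion term left out, there is a reaction energy in electronic energy between the minima at the two ends of the path at B3LYP/def2-SVP//B3LYP-D3(BJ)/def2-SVP in the gas phase that comes to 35.8 kcal/mol.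

The third level yields a reaction energy in electronic energy between the minima at the two ends of the path at ωB97M-V/def2-TZVP//B3LYP-D3(BJ)/def2-SVP in the gas phase that comes to 32.6 kcal/mol.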